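The starting structure `C=[C:7]1C[N@@H+:8]1/[C:9]([O-])=[N:2]/N` is a three-membered ring made of C7, an unlabelled methylene carbon and the ammonium nitrogen N8. C7 carries an exocyclic methylene group through a double bond. N8 bears a hydrogen, a formal positive charge and the carbon C9. C9 in turn holds an oxygen with a formal negative charge and is drawn with a double bond to N2, and N2 carries an amino group. The product `C=[C:7]1C[NH:8][C:9](=O)[N:2]1N` is a five-membered ring in which C7, the methylene carbon, N8, C9 and N2 follow one another; C9 is now drawn as a carbonyl carbon, N8 is neutral, and the amino group remains on N2.

Comparison of the two drawings fixes the bookkeeping. N2-C7 forms. N8-C7 breaks, which opens the small ring. In the drawings N2-C9 drops to a single bond, while the formal charges on N8 and on the oxygen disappear. The atoms C7, N8, C9 and N2 make up a ring of four reacting atoms at the transition state, so C7 passes from one nitrogen to the other across C9.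

The drawings leave several matters open. How high is the barrier of this shift? Where along the path does the transition state lie? How do the lengths and bond orders of the two bonds at C7 stand near the top of the profile, and how at the product end?

Two conventions apply throughout: the level is B3LYP-D3(BJ)/def2-SVP in the gas phase and the energies are given in electronic energy, unless something else is named; a barrier is counted from the minimum at the reactant end of the path; and bond orders are Wiberg bond orders in the IAO basis.

On the manner of the change, the calculation finds that along the path the bonds change in one stage. The position of the saddle point is also settled: the transition state comes at 29% of the stretch of the path in which the bonds change, and judged by how far the bond changes have come, the transition state is early.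

The place to inspect near that saddle point is C7 itself, held between its old partner N8 and its new partner N2. The calculation shows that 26% into the stretch of the path in which the bonds change, the electronic energy at B3LYP-D3(BJ)/def2-SVP in the gas phase stands at 24.2 kcal/mol above the minimum at the reactant end of the path; N2-C7 is 2.07 Å long (bond order 0.29), N8-C7 is 1.64 Å long (0.68).

For the height of the profile the calculation gives a barrier of 24.6 kcal/mol in electronic energy above the minimum at the reactant end of the path at B3LYP-D3(BJ)/def2-SVP in the gas phase. A single-point evaluation on the same geometries gives a barrier of 28.0 kcal/mol in electronic energy above the minimum at the reactant end of the path at ωB97M-V/def2-TZVP//B3LYP-D3(BJ)/def2-SVP in the gas phase.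

What remains is the product end, where the question is what has become of the contact between C7 and each of the two nitrogens in the five-membered ring, and where the energy stands relative to the starting minimum. According to the calculation, 100% into the stretch of the path in which the bonds change, the electronic energy at B3LYP-D3(BJ)/def2-SVP in the gas phase stands at -54.2 kcal/mol above the minimum at the reactant end of the path; N2-C7 is 1.48 Å long (bond order 0.99), N8-C7 is 2.22 Å long (0.01).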